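The forecaster reasoned from `C1CC1/[CH:4]=[S+:5]/[O-:1].CC(=O)[C:2]#[CH:3]>>CC(=O)[C:2]1=[CH:3][C@@H:4](C2CC2)[S:5][O:1]1` that the sulfine carbon C4 should be the nucleophilic end of its molecule.

The step drawn here, read from left to right, is a 1,3-dipolar cycloaddition of a sulfine (a thiocarbonyl oxide) to an alkyne.

Partner A is `[O-:1]/[S+:5]=[CH:4]/C1CC1`, which bears O1, C4 and S5, and partner B is `[CH:3]#[C:2]C(C)=O`, which bears C2 and C3.

What can be read off the drawing with no calculation at all? Partner A is a chain of three atoms, C4, S5 and O1, with a cyclopropyl group and a hydrogen on C4. Partner B has a triple bond between C2 and C3, with an acetyl group on C2 and a hydrogen on C3. The new bonds are C4-C3 and O1-C2. The product contains a ring of five atoms: O1, C2, C3, C4 and S5. In that ring C4-S5 drops to a single bond, and C3-C2 is drawn as a double bond.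

The drawing leaves open how long each new bond is at the saddle point. The forecaster argued that the cyclopropyl group would push extra electron density into C4. The forecaster reasoned that the acetyl group would make C3 the electrophilic site, as in a conjugate addition. The forecaster concluded that C4 should reach for C3 and that C4-C3 should be the more advanced bond. The forecaster thought that oxygen would be the harder end of the dipole and that C2 would be the less electrophilic alkyne carbon. O1-C2 was expected to close behind and to stay clearly longer.

How high should the climb be from the complex of the two partners? The forecaster reasoned that a strong electron-poor partner and a small orbital gap would lower the electronic barrier. The forecaster thought that binding two partners into one cyclic transition state would carry an entropic cost. It reasoned that the bending of the alkyne and the loss of dipolar character would add to that cost. The forecaster judged that these terms would pull against one another.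

And what should the saddle point look like? The forecaster inferred that the forming bonds would still be long and the alkyne only partly bent. It concluded that the leading bond would already be substantially formed and that the transition state would be central.

Now to the calculation, and first to the ground on which its energies stand. Energies are given in free energy (low modes after Grimme, 1 M) at ωB97M-V/def2-TZVP//B3LYP-D3(BJ)/def2-SVP in the gas phase, unless something else is named, and a barrier is counted from the complex of the two partners.

What does it take to bend the two molecules into the shape of the saddle point, and what does their contact return? The electronic distortion energy of partner A at B3LYP-D3(BJ)/def2-SVP in the gas phase, 13.3 kcal/mol, is larger than that of partner B, 8.4 kcal/mol. The contact between them comes to an electronic interaction energy of -14.8 kcal/mol between the two distorted partners at the transition state at B3LYP-D3(BJ)/def2-SVP in the gas phase.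

Where does the path end? The step as a whole has a reaction energy in free energy (low modes after Grimme, 1 M) between the minima at the two ends of the path at ωB97M-V/def2-TZVP//B3LYP-D3(BJ)/def2-SVP in the gas phase that comes to -43.4 kcal/mol.

Does the height of the climb depend on the method applied to the same structures? Keeping the structures of the saddle point and of the minima on both sides as B3LYP-D3(BJ)/def2-SVP gave them, the barrier in free energy (low modes after Grimme, 1 M) above the complex of the two partners in the gas phase is 18.1 kcal/mol at B3LYP-D3(BJ)/def2-SVP, 18.6 kcal/mol at B3LYP/6-31G(d), 19.9 kcal/mol at M06-2X/6-31G(d), 21.7 kcal/mol at ωB97X-D/def2-SVP and 25.2 kcal/mol at ωB97M-V/def2-TZVP.

The blind forecast of 22.0 kcal/mol for the barrier in free energy (low modes after Grimme, 1 M) above the complex of the two partners at ωB97M-V/def2-TZVP//B3LYP-D3(BJ)/def2-SVP in the gas phase lies 3.2 kcal/mol under the calculated value.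

Geometry is the next thing to check, each new bond against its own end point. For the bond between C4 and C3 the optimised structures give C4-C3 at 1.51 Å at the product end of the path and C4-C3 at 2.09 Å at the transition state.

The forecast of 2.20 Å for C4-C3 is 0.11 Å longer than the calculated value and counts as a hit.

Turning to the bond between O1 and C2, the structures give O1-C2 at 1.36 Å at the product end of the path and O1-C2 at 2.31 Å at the transition state.

The forecast of 2.55 Å for O1-C2 is 0.24 Å longer than the calculated value.

What remains to be known is where the saddle point stands between the two ends of the path, and that needs a measure. By bond order is meant the Wiberg bond order in the IAO basis, by charge the IAO charge, at B3LYP-D3(BJ)/def2-SVP.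

Each bond of the ring can now be asked for its value. The bond order of C4-C3 at the transition state, 0.41, is larger than that of O1-C2, 0.22.

The three bonds present from the outset carry a bond order of 1.27 for C4-S5 at the transition state, a bond order of 2.45 for C3-C2 and a bond order of 1.18 for O1-S5.

What share of the whole change do the new bonds show? C4-C3 has made 40% of its change in bond order, and O1-C2 has made 20% of its change in bond order.

And the course of the path? The path has a single stage, and along the path C4-C3 changes before O1-C2.

The two new bonds reach a synchronicity of 0.68 at the transition state.

The two forming bonds have made 30% of their change in bond order on average at the transition state.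

The blind forecast that the transition state would be central does not hold: this is an early transition state.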